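The cyanomethyl member: `c1ccc([C:8]#[N+:2][CH2-:3])cc1.C/[CH:6]=[CH:7]\CC#N>>C[C@@H:6]1[CH2:3][N:2]=[C:8](c2ccccc2)[C@@H:7]1CC#N`

The trifluoromethoxy member: `c1ccc([C:8]#[N+:2][CH2-:3])cc1.C/[CH:6]=[CH:7]\OC(F)(F)F>>C[C@@H:6]1[CH2:3][N:2]=[C:8](c2ccccc2)[C@@H:7]1OC(F)(F)F`

As drawn, from left to right, either reaction is a 1,3-dipolar cycloaddition of a nitrile ylide to an alkene.

Both reactions use the same dipole, a nitrile ylide with a phenyl group on C8, a positive formal charge on N2 and a negative formal charge on the methylene end C3. The partner in each case is an open-chain alkene whose double bond joins C6 and C7, with a methyl group on C6. Two bonds form in both members, C8-C7 and C3-C6, so the chain C8, N2, C3 of the dipole comes to span the two alkene carbons. No bond is drawn as breaking outright: the C7-C6 double bond drops to a single bond, and the carbon-nitrogen triple bond of the dipole appears in the product as a double bond.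

The one group that is changed sits directly on C7, an atom that gains a bond. In the cyanomethyl member, C7 carries a methylene group bearing a cyano group, attached through carbon. In the trifluoromethoxy member, C7 carries an oxygen atom, and that oxygen is bonded to a carbon with three fluorine atoms.

Each product is a five-membered cyclic imine with the ring atoms C3, N2, C8, C7 and C6 and no formal charges. C3 is now a ring methylene between N2 and C6, and the changed group remains on C7.

Two barriers that lie 1.0 kcal/mol or less apart count as too close to call; the zero of both barriers is the separated molecules; one set of geometries, from B3LYP-D3(BJ)/def2-SVP, serves both levels; electronic energy and the gas phase apply to every barrier here.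

The barriers at M06-2X/def2-TZVP are 5.2 kcal/mol for the cyanomethyl member and 8.3 kcal/mol for the trifluoromethoxy member; the cyanomethyl member's is the lower by 3.1 kcal/mol.

At ωB97M-V/def2-TZVP the calculation gives 5.4 kcal/mol for the cyanomethyl member and 7.7 kcal/mol for the trifluoromethoxy member; between the two lies a gap of 2.3 kcal/mol, the cyanomethyl member being the lower.

Going from M06-2X/def2-TZVP to ωB97M-V/def2-TZVP, the barrier of the cyanomethyl member moves by +0.2 kcal/mol, that of the trifluoromethoxy member by -0.6 kcal/mol; with its sign, as the trifluoromethoxy member's barrier less the cyanomethyl member's, the gap reads +3.1 kcal/mol and then +2.3 kcal/mol: a move of 0.8 kcal/mol.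

Across 177 counted pairs of 187 reactions in this class, by size, the median move is 0.2 kcal/mol for a barrier and 0.2 kcal/mol for a gap, and eight gaps of ten move by 0.4 kcal/mol or less; of the 133 pairs whose gap is called at M06-2X/def2-TZVP, the order at ωB97M-V/def2-TZVP is the same in 129, the reverse in none and too close to call in 4; the class's count takes in this pair too.

With a further pair of the class in view, carry the gap over from M06-2X/def2-TZVP to ωB97M-V/def2-TZVP unchanged and allow 0.4 kcal/mol, which covers eight cases of ten; the barriers themselves move no further in this class: 0.2 kcal/mol in the median against 0.2 kcal/mol; these numbers are on the change of level alone, not on how true either level is.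

For this pair the gap's move is 0.8 kcal/mol: beyond the 0.4 kcal/mol that covers eight cases of ten; the pair's order holds: the cyanomethyl member has the lower barrier at M06-2X/def2-TZVP and at ωB97M-V/def2-TZVP.

How often such an estimate holds was counted on some computed cases of the class; for further cases it may hold less often.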